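In `CC[c:2]1nc[cH:7][n:5][n:1]1.Fc1cccc([C:4]#[CH:6])c1>>CC[c:2]1nc[cH:7][cH:6][c:4]1-c1cccc(F)c1.[N:5]#[N:1]`, an ethyl group stands on C2, which is bonded to N1 and to the unlabelled ring nitrogen, while C7 carries a hydrogen and is bonded to N5. C2 and C7 thus flank the pair N1 and N5. On the alkyne, C4 bears the fluorophenyl group, with the fluorine meta to the alkyne, and C6 carries a hydrogen. The product `CC[c:2]1nc[cH:7][cH:6][c:4]1-c1cccc(F)c1` places the ethyl-bearing C2 beside the aryl-bearing C4, and C6 beside C7. C2-C4 forms, C7-C6 forms, C2-N1 breaks and N5-C7 breaks, and N1 and N5 leave as `N#N`.

The step drawn here, read from left to right, is a Diels-Alder reaction of a triazine or pyridazine with an alkyne in which dinitrogen leaves in the same kinetic step. From the saddle point the path followed at this level leads down to the aromatic ring and dinitrogen and passes the bicyclic adduct's geometry without stopping at a minimum.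

How high is the saddle point of this step? What becomes of that height when the kind of energy is changed, and what when the level is changed on the same geometries? Where does the step end?

Here the level is ωB97M-V/def2-TZVP//B3LYP-D3(BJ)/def2-SVP in the gas phase, energies are told in electronic energy and a barrier is measured from the separated molecules, save where something else is named. The calculation assigns the step a barrier of 23.7 kcal/mol at ωB97M-V/def2-TZVP//B3LYP-D3(BJ)/def2-SVP in the gas phase, in electronic energy, above the separated molecules.

Zero-point energy is the next term, and with it the step has a barrier of 24.3 kcal/mol at ωB97M-V/def2-TZVP//B3LYP-D3(BJ)/def2-SVP in the gas phase, in electronic energy with zero-point energy, above the separated molecules. At B3LYP-D3(BJ)/def2-SVP in the gas phase, electronic energy with zero-point energy in place of electronic energy moves the barrier, counted from the separated molecules, by 0.6 kcal/mol: the two values count as about the same. Enthalpy comes next, as a barrier of 23.9 kcal/mol at ωB97M-V/def2-TZVP//B3LYP-D3(BJ)/def2-SVP in the gas phase, in enthalpy, above the separated molecules. At B3LYP-D3(BJ)/def2-SVP in the gas phase, enthalpy in place of electronic energy moves the barrier, counted from the separated molecules, by 0.2 kcal/mol: the two values count as about the same.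

The free energy of the same saddle point appears as a barrier of 37.8 kcal/mol at ωB97M-V/def2-TZVP//B3LYP-D3(BJ)/def2-SVP in the gas phase, in free energy (harmonic, 1 atm), above the separated molecules. At B3LYP-D3(BJ)/def2-SVP in the gas phase, free energy (harmonic, 1 atm) in place of electronic energy raises the barrier, counted from the separated molecules, by 14.1 kcal/mol. Treating the low modes after Grimme leads to a barrier of 38.7 kcal/mol at ωB97M-V/def2-TZVP//B3LYP-D3(BJ)/def2-SVP in the gas phase, in free energy (low modes after Grimme, 1 atm), above the separated molecules. At B3LYP-D3(BJ)/def2-SVP in the gas phase, free energy (low modes after Grimme, 1 atm) in place of electronic energy raises the barrier, counted from the separated molecules, by 15.0 kcal/mol.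

The standard state of a free energy names the pressure or concentration assigned to each species at the reference point, and for dissolved molecules that reference is a fixed concentration. On the concentration scale, the harmonic treatment yields a barrier of 35.9 kcal/mol at ωB97M-V/def2-TZVP//B3LYP-D3(BJ)/def2-SVP in the gas phase, in free energy (harmonic, 1 M), above the separated molecules. At B3LYP-D3(BJ)/def2-SVP in the gas phase, free energy (harmonic, 1 M) in place of electronic energy raises the barrier, counted from the separated molecules, by 12.2 kcal/mol. The Grimme treatment on that scale yields a barrier of 36.8 kcal/mol at ωB97M-V/def2-TZVP//B3LYP-D3(BJ)/def2-SVP in the gas phase, in free energy (low modes after Grimme, 1 M), above the separated molecules. At B3LYP-D3(BJ)/def2-SVP in the gas phase, free energy (low modes after Grimme, 1 M) in place of electronic energy raises the barrier, counted from the separated molecules, by 13.1 kcal/mol.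

The level is the remaining variable, with the geometries held fixed. One set of structures, the saddle point and the minima on both sides as optimised at B3LYP-D3(BJ)/def2-SVP, gives a barrier in electronic energy above the separated molecules in the gas phase of 18.5 kcal/mol at B3LYP-D3(BJ)/def2-SVP, 21.7 kcal/mol at B3LYP-D3(BJ)/def2-TZVP, 24.0 kcal/mol at M06-2X/def2-TZVP, 22.1 kcal/mol at ωB97X-D/def2-SVP and 23.7 kcal/mol at ωB97M-V/def2-TZVP. Each shift is taken against the level of the geometries. From B3LYP-D3(BJ)/def2-SVP to B3LYP-D3(BJ)/def2-TZVP//B3LYP-D3(BJ)/def2-SVP the barrier, counted from the separated molecules, rises by 3.2 kcal/mol; both barriers are in electronic energy in the gas phase. From B3LYP-D3(BJ)/def2-SVP to ωB97X-D/def2-SVP//B3LYP-D3(BJ)/def2-SVP the barrier, counted from the separated molecules, rises by 3.6 kcal/mol; both barriers are in electronic energy in the gas phase. From B3LYP-D3(BJ)/def2-SVP to M06-2X/def2-TZVP//B3LYP-D3(BJ)/def2-SVP the barrier, counted from the separated molecules, rises by 5.5 kcal/mol; both barriers are in electronic energy in the gas phase.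

The path ends in the pyridine ring and dinitrogen. The step has a -94.5 kcal/mol reaction energy at ωB97M-V/def2-TZVP//B3LYP-D3(BJ)/def2-SVP in the gas phase, in electronic energy, between the minima at the two ends of the path. It also has a -91.2 kcal/mol reaction energy at B3LYP-D3(BJ)/def2-SVP in the gas phase, in electronic energy, between the minima at the two ends of the path.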